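Notes to self on one step, labels kept as drawn: `N#Cc1cccc([CH2:1][OH:6])c1.COC[N:3]=[CH2:7]>>N#Cc1cccc([CH:1]=[O:6])c1.COC[NH:3][CH3:7]`.

First thought on seeing the structures: the forecaster pictured H1 going over as a hydride from C1 to C7, and H6 should go over as a proton from O6 to N3. As drawn, from left to right, this step is an uncatalysed transfer of two hydrogens from an alcohol to an imine. Partner A is `N#Cc1cccc([CH2:1][OH:6])c1`, which bears C1, H1, H6 and O6, and partner B is `[CH2:7]=[N:3]COC`, which bears N3 and C7.

Reading the drawing before anything else. Partner A has a benzene ring with the cyano group and C1 in a meta relation. C1 bears H1 and O6, and O6 bears H6. In partner B, C7 is a methylene end doubly bonded to N3, and N3 carries the methoxymethyl group. H1-C1 and O6-H6 break; H1-C7 and H6-N3 form. Both hydrogens end up on the atoms of partner B. C1-O6 rises to a double bond and C7-N3 drops to a single bond.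

Now the forecast, as far as it leads to the guesses. The forecaster reasoned that the two transfers would be coupled. O6 losing its proton should make C1 a better hydride donor, and N3 taking the proton should make C7 a better hydride acceptor. The forecaster judged that the meta cyano group would act inductively on C1. It should work against the positive charge expected on C1 as the hydride leaves, and that should raise the barrier. The methoxymethyl group should help C7 accept the hydride and should slightly weaken N3 as a base, so the forecaster judged that these two effects would roughly cancel. The forecaster reasoned that breaking two bonds at once with no catalyst would make the climb hard, and it guessed a figure for the barrier. The forecaster expected an overall step close to thermoneutral, so the transition state should be central. Hydride transfer was thought to be the more demanding half, so the forecaster expected H1-C1 to be clearly stretched. The proton going to the fairly basic N3 should lag a little, and the forecaster guessed a length for O6-H6 to go with that.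

From here on, the calculation, item by item. The setting, unless another is named: electronic energy, ωB97M-V/def2-TZVP//B3LYP-D3(BJ)/def2-SVP, the gas phase, with a barrier measured from the complex of the two partners. The step as a whole comes with a -8.1 kcal/mol reaction energy in electronic energy between the minima at the two ends of the path at ωB97M-V/def2-TZVP//B3LYP-D3(BJ)/def2-SVP in the gas phase. At this level and between these minima, the step lies further downhill than the forecaster's guess of close to thermoneutral.

The orbitals of the two partners come next. Partner A has the HOMO of partner A at -7.4 eV at B3LYP-D3(BJ)/def2-SVP and the LUMO of partner A at -1.7 eV at B3LYP-D3(BJ)/def2-SVP. Partner B has the HOMO of partner B at -7.0 eV at B3LYP-D3(BJ)/def2-SVP and the LUMO of partner B at -0.2 eV at B3LYP-D3(BJ)/def2-SVP. Pairing them across: the gap from the HOMO of partner A to the LUMO of partner B at B3LYP-D3(BJ)/def2-SVP, 7.2 eV, is larger than the gap from the HOMO of partner B to the LUMO of partner A at B3LYP-D3(BJ)/def2-SVP, 5.3 eV.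

What does it cost to bring the two molecules into the shape of the saddle point? The electronic distortion energy of partner A at B3LYP-D3(BJ)/def2-SVP in the gas phase, 53.0 kcal/mol, is larger than that of partner B, 8.8 kcal/mol. Set against that stands an electronic interaction energy of -49.2 kcal/mol between the two distorted partners at the transition state at B3LYP-D3(BJ)/def2-SVP in the gas phase.

Next, the climb from the complex of the two partners, level by level. With the saddle point and the minima on both sides kept as optimised at B3LYP-D3(BJ)/def2-SVP, the barrier in electronic energy above the complex of the two partners in the gas phase comes to 28.0 kcal/mol at B3LYP-D3(BJ)/def2-SVP, 33.9 kcal/mol at M06-2X/6-31G(d), 34.9 kcal/mol at M06-2X/def2-TZVP, 31.9 kcal/mol at ωB97X-D/def2-SVP and 35.5 kcal/mol at ωB97M-V/def2-TZVP. The blind forecast of 30.0 kcal/mol for the barrier in electronic energy above the complex of the two partners at ωB97M-V/def2-TZVP//B3LYP-D3(BJ)/def2-SVP in the gas phase lies 5.5 kcal/mol under the calculated value.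

Now the geometry, one breaking bond at a time. The path opens with an H1-C1 distance of 1.11 Å at the reactant end of the path and arrives at an H1-C1 distance of 1.28 Å at the transition state. The forecast of 1.35 Å for H1-C1 is 0.07 Å longer than the calculated value and counts as a hit.

The second breaking bond opens with an O6-H6 distance of 0.98 Å at the reactant end of the path and arrives at an O6-H6 distance of 1.31 Å at the transition state. The forecast of 1.20 Å for O6-H6 is 0.11 Å shorter than the calculated value.

The forming bonds come out with an H1-C7 distance of 1.51 Å and an H6-N3 distance of 1.18 Å. Those two end up with an H1-C7 distance of 1.11 Å at the product end of the path and an H6-N3 distance of 1.02 Å.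

How far has each bond come at the saddle point? Charges are IAO charges and bond orders are Wiberg bond orders in the IAO basis, at B3LYP-D3(BJ)/def2-SVP. The bond order of H1-C1 at the transition state, 0.58, is larger than that of O6-H6, 0.34, and the bond order of H1-C7 at the transition state, 0.34, is smaller than that of H6-N3, 0.55. Between the heavy atoms stand C1-O6 with a bond order of 1.27 at the transition state and C7-N3 with a bond order of 1.44. For the two bonds to H1: H1-C1 has covered 38% of the way to its product bond order; H1-C7 has covered 36% of the way to its product bond order. For the two bonds to H6: O6-H6 has covered 59% of the way to its product bond order; H6-N3 has covered 58% of the way to its product bond order. The guess that the proton would lag a little does not hold: by bond order it is ahead of the hydride. The four forming and breaking bonds have made 48% of their change in bond order on average. The step has a synchronicity of 0.85 at the transition state. Along the path the bonds change in one stage. The blind forecast that the transition state would be central holds: this is a central transition state.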